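The groups on and next to the reacting atoms can be read straight off the drawing: `CC[C:7]#[C:3][CH2:9][O:6][S:4]CC(C)(C)C>>CC[C:7](=[C:3]=[CH2:9])[S@@:4](CC(C)(C)C)=[O:6]`. As drawn, from left to right, this step is a [2,3]-sigmatropic rearrangement of a propargylic sulfenate to an allenyl sulfoxide. On the left, the carbon-carbon triple bond runs between C7 and C3. C7 carries an ethyl group. C3 carries the methylene carbon C9, which has two hydrogens and is bonded to O6. O6 is bonded to the divalent sulfur S4, and S4 carries a neopentyl group, a methylene with a tert-butyl group on it. The reacting atoms therefore make an open chain of five: C7, C3, C9, O6 and S4, with the alkyne carbon C7 at one end and the sulfur at the other. The ethyl and neopentyl groups stay attached through the step, each by the same bond, and neither of those bonds is on the list of changes.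

The two ends of the chain become joined: C7-S4 forms. Inside the chain, C9-O6 breaks. C7-C3 drops from a triple to a double bond, C3-C9 rises to a double bond, and O6-S4 rises to a double bond. At the saddle point, the reacting atoms form a ring of five atoms. New in the product are an allene, with C3 as its central carbon and C9 as its methylene end, and a sulfoxide. C7 now bears the ethyl group and the sulfur, while S4 bears O6, C7 and the neopentyl group. S4 is drawn as a stereocentre in the product. Both barriers are electronic energies in the gas phase, counted from the reactant at its lowest located minimum, on geometries from B3LYP-D3(BJ)/def2-SVP. This step's barrier reads 22.9 kcal/mol at B3LYP-D3(BJ)/def2-SVP and 17.1 kcal/mol at B3LYP-D3(BJ)/def2-TZVP, a move by -5.8 kcal/mol. The 65 steps of its class computed alike show -5.2 kcal/mol in the median for that change, eight of ten between -6.0 kcal/mol and -4.3 kcal/mol: this step lies inside that span. What to allow for on a next step of this class computed alike: 0.9 kcal/mol around the barrier at B3LYP-D3(BJ)/def2-SVP with the class's median added, as in eight of ten or more of these steps. For this step the sum is 17.7 kcal/mol and the barrier at B3LYP-D3(BJ)/def2-TZVP 17.1 kcal/mol: 0.6 kcal/mol apart, within the allowance; taken as it is, the barrier at B3LYP-D3(BJ)/def2-SVP misses that at B3LYP-D3(BJ)/def2-TZVP by 5.8 kcal/mol; this step is one of the 65 steps counted.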